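`O=[C:5]1[O:3][CH2:8][C@H:6]1Cl`

Chlorine sits on C6, next to the carbonyl carbon C5; C6 also bears one hydrogen and is the stereocentre of the reactant as drawn, C8 is a methylene carbon, and O3 is the ring oxygen of the ester group: `O=[C:5]1[O:3][CH2:8][C@H:6]1Cl>>O=[C:5]=[CH:6]Cl.[O:3]=[CH2:8]`. The step drawn here, read from left to right, is a [2+2] cycloreversion of a beta-lactone to a ketene and a carbonyl compound. The reactant, `O=[C:5]1[O:3][CH2:8][C@H:6]1Cl`, is a lactone with a four-membered ring. Two bonds of that ring break: C6-C8 is lost between the chlorine-bearing carbon and the methylene carbon, and O3-C5 is lost between the ring oxygen and the carbonyl carbon. No new pair of atoms becomes bonded. C6-C5 rises to a double bond, and C8-O3 rises to a double bond. The product `O=[C:5]=[CH:6]Cl` is chloroketene, in which C5 carries two double bonds, one to C6 and one to the carbonyl oxygen. The product `[CH2:8]=[O:3]` is formaldehyde, made up of O3 and C8. The stereocentre at C6 is gone on the product side. The geometries, the harmonic frequencies and the energies all come from one level, B3LYP-D3(BJ)/def2-SVP in the gas phase; the class is one in which one molecule becomes two; for both reaction energies the reactant side's energy is taken off the product side's: a difference between the separate, relaxed molecules of the two sides. The electronic reaction energy of this step, 40.7 kcal/mol, becomes 35.0 kcal/mol with zero-point energy: the correction amounts to -5.7 kcal/mol. The correction is a change in zero-point energy, the energy that every vibration keeps even at absolute zero: one molecule ends as two, so some vibrations have turned into free motion, and the product side holds less zero-point energy. Taking every class together, over 8,144 computed steps in which one molecule becomes two, none larger than 24 non-hydrogen atoms, the corrections centre on a median of -3.8 kcal/mol, with four in five between -5.0 kcal/mol and -2.4 kcal/mol; so a step of no known class is estimated by its electronic reaction energy less 3.8 kcal/mol, with 1.4 kcal/mol as the margin. Among 167 counted steps of this class the median correction is -5.1 kcal/mol; -5.8 kcal/mol to -4.6 kcal/mol holds four in five; the step told here stands inside that range. On a further step of the class the estimate of the reaction energy with zero-point energy is its electronic reaction energy less 5.1 kcal/mol, give or take 0.7 kcal/mol, as far as that range reaches from the median; the margins told here describe the correction's spread, not the reaction energy's accuracy. Here the rule by the count of molecules yields 36.9 kcal/mol and the calculation 35.0 kcal/mol: a gap of 1.9 kcal/mol, outside that rule's margin of 1.4 kcal/mol. By the class's rule the estimate is 40.7 kcal/mol less 5.1 kcal/mol, or 35.6 kcal/mol: a gap of 0.6 kcal/mol to the computed 35.0 kcal/mol, inside that rule's margin of 0.7 kcal/mol; of the two the class's rule lands nearer.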